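`FC(F)(F)c1ccc([N:5]=[N+:3]=[N-:7])cc1.c1coc(C[C:6]#[CH:9])n1`

I start from the drawing. The azide has three nitrogens in a row: N5, N3, N7. N5 is the one bonded to the benzene ring, and that ring carries a trifluoromethyl group para to N5. N3 stands in the middle with the formal plus charge. N7 is the terminal atom with the formal minus charge, and it bears no other group. The alkyne has two carbons that matter. C6 is the inner one, bonded to a methylene group, and that methylene group leads on to an oxazole ring. C9 is the terminal carbon and carries one hydrogen. So N5 and C6 carry the groups. N7 and C9 are the bare ends.

Now I write the step down: `FC(F)(F)c1ccc([N:5]=[N+:3]=[N-:7])cc1.c1coc(C[C:6]#[CH:9])n1>>FC(F)(F)c1ccc(-[n:5]2[n:3][n:7][cH:9][c:6]2Cc2ncco2)cc1`. The step drawn here, read from left to right, is a 1,3-dipolar cycloaddition of an azide to an alkyne.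

I read the product side next. N5 is bonded to C6, and N7 is bonded to C9. That gives me two new bonds: N5-C6 forms and N7-C9 forms. The product holds a new five-membered ring. N3-N7 is drawn double in the azide and C6-C9 is drawn triple in the alkyne, and both lie in the new ring on the right-hand side. The trifluoromethyl group stays on the benzene ring. The methylene group stays between C6 and the oxazole ring. That settles the drawing.

Now I need numbers. Energies are given in electronic energy at B3LYP-D3(BJ)/def2-SVP in the gas phase and a barrier is counted from the complex of the two partners, unless something else is named. Bond orders are Wiberg bond orders in the IAO basis. The path runs in one stage.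

I fix my eye on N5 and C6, and on N7 and C9: once 25% of the stretch of the path in which the bonds change lies behind, the electronic energy at B3LYP-D3(BJ)/def2-SVP in the gas phase has come to 19.8 kcal/mol above the complex of the two partners; N5-C6 measures 2.31 Å (bond order 0.21), N7-C9 measures 2.12 Å (0.30).

Where does the transition state lie? The transition state comes at 29% of the stretch of the path in which the bonds change.

How high is the barrier? The calculation gives a 20.0 kcal/mol barrier in electronic energy above the complex of the two partners at B3LYP-D3(BJ)/def2-SVP in the gas phase. Right beside it stands a 24.5 kcal/mol barrier in electronic energy above the complex of the two partners at ωB97M-V/def2-TZVP//B3LYP-D3(BJ)/def2-SVP in the gas phase.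

Is the transition state early or late? Early or late is judged here by the bond orders: on average the two forming bonds have come 23% of their way at the transition state (early under 40%, late over 60%), which makes it early; the place on the way, in per cent of the stretch, is a second measure.

I return to N5 and C6, and to N7 and C9: once 74% of the stretch of the path in which the bonds change lies behind, the electronic energy at B3LYP-D3(BJ)/def2-SVP in the gas phase has come to 18.2 kcal/mol below the complex of the two partners; N5-C6 measures 1.80 Å (bond order 0.83), N7-C9 measures 1.51 Å (1.06). The point at 74% of that stretch is not the path's end: its energy stands 43.9 kcal/mol above the minimum at the product end of the path. Across the step the computed result is a reaction energy that comes to -62.1 kcal/mol in electronic energy between the minima at the two ends of the path at B3LYP-D3(BJ)/def2-SVP in the gas phase.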